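`CC(=O)[C@@H:2]1[CH2:7][C:4](c2ccccc2)=[N:1]1>>CC(=O)/[CH:2]=[N:1]\[C:4](c1ccccc1)=[CH2:7]`

`c1ccc([C:4]2=[N:1][C@H:2](C3CC3)[CH2:7]2)cc1>>c1ccc([C:4](/[N:1]=[CH:2]\C2CC2)=[CH2:7])cc1`

Each of the two reactions drawn here, read from left to right, is a four-electron ring opening of a 1-azetine.

Swap one group on C2 and the acetyl member becomes the cyclopropyl member: the acetyl member has an acetyl group there, and the cyclopropyl member has a cyclopropyl ring, joined through one of its carbons. Everything else on the two drawings is identical. Each starting molecule is a four-membered ring of three carbons and one nitrogen, with a phenyl group on one ring carbon. By the labels, N1 is double-bonded to C4, which carries the phenyl group; C4 is joined to the methylene carbon C7; C7 is joined to C2; and C2, which bears a hydrogen and the changed group, is bonded to N1. In both reactions the ring opens at C7-C2, which breaks. C7-C4 rises to a double bond, N1-C2 rises to a double bond, and C4-N1 drops to a single bond. The changed group sits directly on a reacting atom: C2 is one end of the breaking bond and one end of the new double bond to N1. Each product is an open chain with a methylene end at C7, then C4 with its phenyl group, then N1, then C2 with the acetyl group in the acetyl member and the cyclopropyl ring in the cyclopropyl member.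

All barriers here are electronic energies in the gas phase; the geometries come from B3LYP-D3(BJ)/def2-SVP for both levels; either member's barrier starts from the reactant at its lowest located minimum; a gap is called only where it is larger than 1.0 kcal/mol.

The acetyl member comes to a barrier of 34.4 kcal/mol at B3LYP/def2-SVP, the cyclopropyl member to one of 37.6 kcal/mol, a gap of 3.2 kcal/mol with the acetyl member as the lower.

For the acetyl member the barrier at B3LYP-D3(BJ)/def2-SVP is 33.1 kcal/mol, for the cyclopropyl member it is 36.6 kcal/mol; the gap is 3.5 kcal/mol, and the lower barrier is the acetyl member's.

From B3LYP/def2-SVP to B3LYP-D3(BJ)/def2-SVP the acetyl member's barrier moves by -1.3 kcal/mol and the cyclopropyl member's by -1.0 kcal/mol; the gap between the two, counted as the cyclopropyl member's barrier less the acetyl member's, changes from +3.2 kcal/mol to +3.5 kcal/mol, by 0.3 kcal/mol.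

Over 399 counted pairs, made of 336 reactions of this class, 0.3 kcal/mol is the median size of a barrier's move and 0.2 kcal/mol that of a gap's; eight of ten gaps move by 0.8 kcal/mol or less; among the 266 pairs with a called gap at B3LYP/def2-SVP the order is the same at B3LYP-D3(BJ)/def2-SVP for 254, the other way round for none and too close to call for 12; the count takes in this pair too.

With a further pair of the class in view, the gap at B3LYP-D3(BJ)/def2-SVP is usually found within 0.8 kcal/mol of the gap at B3LYP/def2-SVP; against a gap's 0.2 kcal/mol, a barrier's own median move is 0.3 kcal/mol: more, but not twice as much; the 0.8 kcal/mol comes from the spread of the gaps' moves and says nothing of the error of either level.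

With 0.3 kcal/mol, the move of this pair's gap lies within the allowance of 0.8 kcal/mol; the acetyl member has the lower barrier at B3LYP/def2-SVP and at B3LYP-D3(BJ)/def2-SVP alike: the order holds.

How often such an estimate holds was counted on some computed cases of the class; for further cases it may hold less often.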